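Question: from the drawn step `CC(C)[C:5](=[CH2:3])[CH2:7][B-:9](F)(F)[N+:1](C)=[CH2:4]>>CC(C)[C:5]([CH2:3][CH2:4][N:1](C)[B:9](F)F)=[CH2:7]`, describe the course of the bond changes and state the barrier.

What happens to C7-B9 while C3-C4 forms?

As drawn, from left to right, this step is a transfer of the allyl group from boron to the imine carbon within the adduct of an allylborane with an imine, over a ring of six, giving an aminoborane.

In the reactant, B9 carries two fluorines and is bonded to C7 and N1, with a formal negative charge on boron. N1 carries a methyl group and a double bond to C4, with a formal positive charge on nitrogen. C5 bears the isopropyl group, a double bond to the methylene end C3, and a single bond to C7. One bond forms, C3-C4, and one breaks, C7-B9. In the same step C5-C7 rises to a double bond, and C3-C5 and N1-C4 each drop to a single bond. The atoms C3, C5, C7, B9, N1 and C4 form a ring of six, and the transition state is a chair.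

This leaves four questions. How long are the two bonds at the transition state? How far has each come? Where on the path does the transition state lie? How high is it, and where does the step end?

The optimised structure has C3-C4 at 2.10 Å and C7-B9 at 1.77 Å at the transition state. For comparison, the path starts with C7-B9 at 1.64 Å at the reactant end of the path and finishes with C3-C4 at 1.55 Å at the product end of the path.

Charges are IAO charges and bond orders are Wiberg bond orders in the IAO basis, at B3LYP-D3(BJ)/def2-SVP. The transition state has C3-C4 with a bond order of 0.44 at the transition state and C7-B9 with a bond order of 0.64. The other ring bonds drawn as changing stand at C5-C7 with a bond order of 1.24, C3-C5 with a bond order of 1.45 and N1-C4 with a bond order of 1.42.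

Which of the two main bonds has come further? C3-C4 has made 41% of its change in bond order, and C7-B9 has made 24% of its change in bond order. Along the path the bonds change in one stage, and along the path C7-B9 lags behind C3-C4. The calculation assigns the step a synchronicity of 0.73 at the transition state.

What moves in the mode that crosses the pass? The structure has a single imaginary frequency of 305i cm-1, and of the stretching of the two forming and breaking bonds in the imaginary mode, C3-C4 makes up 87%.

Where does the pass lie between the two ends? The two forming and breaking bonds have made 33% of their change in bond order on average at the transition state, and the transition state is early.

That leaves the energies. What follows is free energy (harmonic, 1 atm) at ωB97M-V/def2-TZVP on geometries from B3LYP-D3(BJ)/def2-SVP in the gas phase, with each barrier counted from the minimum at the reactant end of the path, wherever nothing else is named. The calculation gives a barrier of 7.9 kcal/mol in free energy (harmonic, 1 atm) above the minimum at the reactant end of the path at ωB97M-V/def2-TZVP//B3LYP-D3(BJ)/def2-SVP in the gas phase. Computed from end to end, the step has a reaction energy that comes to -22.4 kcal/mol in free energy (harmonic, 1 atm) between the minima at the two ends of the path at ωB97M-V/def2-TZVP//B3LYP-D3(BJ)/def2-SVP in the gas phase.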